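A: Take what the forecaster had in front of it: the structures, the bonds that change, the level, the medium and the questions asked. It had none of the calculation's numbers.

B: Then draw the step.

A: `Clc1cccc(-c2cccc[c:6]2[N+:7]#[C-:8])c1>>Clc1cccc(-c2cccc[c:6]2[C:8]#[N:7])c1`

B: Name it.

A: The step drawn here, read from left to right, is a rearrangement of an isocyanide to a nitrile.

B: What can anyone read off the drawing?

A: C6 is a ring carbon joined to N7, and N7 is triple-bonded to C8. N7 carries a formal plus charge and C8 a formal minus charge. Next to C6 on that ring stands a second ring, which bears a chlorine. C6-N7 breaks and C6-C8 forms, so C6 passes from one end of the two-atom unit to the other.

B: What did the forecaster picture from that?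

A: The forecaster pictured a triangular arrangement with C6 partially bonded to both N7 and C8. It expected the triple bond between N7 and C8 to stay largely intact.

B: And the height of the climb?

A: The forecaster reasoned that a strong bond would have to stretch while the new one was still incomplete. It expected the barrier to be the price of that stretching.

B: The two partial bonds?

A: The forecaster expected both of them to be long. It reasoned that C6-C8 would be the longer of the two, since carbon-carbon bonds should be intrinsically longer than carbon-nitrogen ones.

B: Where did it put the saddle point along the way?

A: The forecaster judged that breaking and forming would be comparably advanced. It expected a central transition state, with the triangle roughly midway along the migration.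

B: Now the calculation, energies first.

A: Barriers are counted from the reactant at its lowest located minimum; unless something else is named they are given in electronic energy, in the gas phase, at ωB97M-V/def2-TZVP//B3LYP-D3(BJ)/def2-SVP. The overall step comes to a reaction energy of -20.0 kcal/mol in electronic energy between the separate, relaxed molecules of the two sides at ωB97M-V/def2-TZVP//B3LYP-D3(BJ)/def2-SVP in the gas phase.

B: And the climb?

A: The calculation gives a barrier of 37.2 kcal/mol in electronic energy above the reactant at its lowest located minimum at ωB97M-V/def2-TZVP//B3LYP-D3(BJ)/def2-SVP in the gas phase. The blind forecast of 37.0 kcal/mol for the barrier in electronic energy above the reactant at its lowest located minimum at ωB97M-V/def2-TZVP//B3LYP-D3(BJ)/def2-SVP in the gas phase lies 0.2 kcal/mol under the calculated value and counts as a hit.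

B: Take the bond that breaks.

A: The optimised structures have a C6-N7 distance of 1.38 Å at the reactant end of the path and a C6-N7 distance of 1.79 Å at the transition state. The forecast of 1.78 Å for C6-N7 is 0.01 Å shorter than the calculated value and counts as a hit.

B: The bond being made?

A: The computed geometries carry a C6-C8 distance of 1.44 Å at the product end of the path and a C6-C8 distance of 1.64 Å at the transition state. The forecast of 1.85 Å for C6-C8 is 0.21 Å longer than the calculated value. The guess that C6-C8 would be the longer of the two partial bonds does not hold: it is the shorter.

B: Now the electrons on the three reacting atoms.

A: Bond orders are Wiberg bond orders in the IAO basis and charges are IAO charges, at B3LYP-D3(BJ)/def2-SVP. The calculation assigns a charge of 0.08 e on C6 at the reactant end of the path and a charge of 0.09 e on C6 at the transition state. Next comes a charge of -0.10 e on N7 at the reactant end of the path, beside a charge of -0.18 e on N7 at the transition state. Then there is a charge of -0.07 e on C8 at the reactant end of the path, beside a charge of -0.06 e on C8 at the transition state.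

B: How far have the two bonds come?

A: The computed structure carries a C6-C8 bond order of 0.69 and a C6-N7 bond order of 0.45. C6-C8 has covered 62% of the way to its product bond order, and C6-N7 has covered 59% of the way to its product bond order. On average the two forming and breaking bonds stand at 61% of their change in bond order, with a synchronicity of 0.98 at the transition state.

B: And the shape of the path?

A: The path runs in one stage. The blind forecast that the transition state would be central does not hold: the saddle point is late.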